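Start at the far end of `O=C(Nc1ccc(C(F)(F)F)cc1)c1c[n:1][n:7](-[c:5]2[cH:4]ccc(Cl)[c:8]2Cl)[c:3]1[CH3:2]`, molecule A, with the benzene ring that carries a trifluoromethyl group opposite the amide nitrogen. Walk through that nitrogen to the carbonyl carbon, step onto a five-membered ring holding the bonded nitrogens N1 and N7, and leave it by the bond N7-C5, which leads to a benzene ring with chlorines on neighbouring carbons.

Now begin at the outer benzene ring of `Clc1ccc(-c2n[n:9][c:16](-[c:12]3[c:13]([Cl:15])cc(Cl)c[cH:14]3)[n:10]2[CH3:17])c(Cl)c1`, molecule B, which bears chlorines of its own. Step onto a five-membered ring holding three nitrogens, cross it to C16, and follow the bond C16-C12 to another benzene ring with chlorines.

Your question, then: which pair of rings pays more to get past the other's edge? The step, each time, is the passage of two linked aromatic rings through one plane. In both drawings the moving bond joins a five-membered ring to a chlorinated benzene ring, and the difference lies at its five-membered end, a ring nitrogen in molecule A and a ring carbon in molecule B. A neural network potential named OrbMol v2 gave the energies and coordinates. Take the first drawing and read around its axis.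

Of the four atoms beside the axis of molecule A, N1 is bare, C3 bears a methyl group, C4 bears a hydrogen and C8 bears a chlorine. In the flat form of molecule A C3 lines up with C4, and N1 with C8. The twist of one ring against the other of molecule A moves from about 70° through 1° in the transition structure to about 75°. Where C3 of molecule A passes C4, the nearest approach is H2···H4 at 1.97 Å.

Go through the same reading for the other drawing. Next to the axis of molecule B, C13 bears a chlorine, C14 bears a hydrogen, N10 bears a methyl group and N9 is bare. Going through the plane brings N10 of molecule B past C14 and N9 past C13. In the form it leaves the twist of one ring against the other of molecule B is about 60°, at the transition state 4°, in the form it reaches about 70°. The torsion angle N10-C16-C12-C13 of molecule B is 175° at the saddle point. Where N10 of molecule B passes C14, the nearest approach is H17···H14 at 2.02 Å. On the edge where N9 of molecule B faces C13, the closest contact at the saddle point is N9···Cl15 at 2.87 Å. Now follow the hinge through the crossing. The angle N10-C16-C12 of molecule B goes from 125° in the form it leaves to 127° at the saddle and to 124° in the form it reaches. C16-C12 of molecule B goes from 1.47 Å in the form it leaves to 1.48 Å at the transition state and to 1.47 Å in the form it reaches.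

The potential was built to copy ωB97M-V/def2-TZVPD. Next, put energies on these paths. The scale is gas-phase electronic energy, from the starting minimum. The crossing costs a 14.8 kcal/mol barrier for molecule A, and the other path runs through a saddle point 9.6 kcal/mol above the start for molecule B. Each barrier comes from one starting conformer only. The end minus the start of molecule A is 0.3 kcal/mol, too little to call one the lower. The end minus the start of molecule B comes to 0.6 kcal/mol, and the two count as level. One way over the top was found for each molecule, and more may exist. That brings us back to what you asked. Molecule A has the higher barrier, 5.2 kcal/mol above that of molecule B. Look again at the whole drawings: molecule A alone carries the amide arm, and molecule B alone carries a chlorinated benzene ring on the far carbon of its five-membered ring. The molecules differ in more than the groups next to the axis.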